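Across this step every bond stays in place, and the methyl-bearing thiazole ring, the alkene and the carbonyl keep the same connections on both sides. Here is the molecule: `[CH2:4]1[CH:3]([CH2:8][CH2:7][N:5]([CH2:1]1)C(=O)/C=C/c1scnc1C)[c:6]1cccc[cH:2]1`. What happens here is a piperidine ring leaving its chair. The atoms that move are C7-C8-C3-C4-C1-N5, and they close on themselves through the bond from N5 to C7. N5 is an amide nitrogen: it carries the carbonyl group, and the alkene chain leads from there out to the thiazole ring. Across the ring from N5, C3 holds a phenyl ring through C6, with C4 and C8 beside it. C2 sits next to C6 in the phenyl ring and gives us a marker for how that ring faces. Behind structures and energies stands OrbMol v2, which is a neural network potential. The drawing leaves several things open. Which chair does the path start from, and where does the ring go? How deep is the pucker at each point? Does the phenyl ring stay still while the saturated ring moves? What does the step cost in energy? The potential was built to copy ωB97M-V in def2-TZVPD. Now the answers, point by point. The chair is the one in which C6 on C3 is equatorial. The two minima are a chair and a twist-boat. In the chair the total pucker of the ring is 0.56 Å, at the transition state 0.57 Å, in the twist-boat 0.76 Å. A turn about C3-C6 comes with the motion. The scale is gas-phase electronic energy, from the starting minimum. The ring faces a climb of 10.4 kcal/mol to the saddle point. The path started from one initial conformer. The second minimum sits 3.5 kcal/mol above the first, and the twist-boat faces a barrier of 6.9 kcal/mol for the way back. The step ends short of the other chair, which was not computed.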